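Here is the board for today: `CC(=O)[C:5](C)=[N+:1]=[N-:7].COC(=O)C[C:4]#[C:3]C>>COC(=O)C[C:4]1=[C:3](C)[N:7]=[N:1][C@:5]1(C)C(C)=O`.

The forecaster's first thought was that the acetyl group on C5 would pull density out of the diazo unit. The forecaster reasoned that this group would leave the molecule stabilised and less nucleophilic than a plain alkyl diazo compound.

The step drawn here, read from left to right, is a 1,3-dipolar cycloaddition of a diazo compound to an alkyne.

Partner A is `CC(=O)[C:5](C)=[N+:1]=[N-:7]`, which bears N1, C5 and N7, and partner B is `C[C:3]#[C:4]CC(=O)OC`, which bears C3 and C4.

What can you read off the drawing before anyone does any arithmetic? C5 carries the acetyl group, a methyl group and the diazo nitrogens. N1 stands in the middle of the chain of C5, N1 and N7, and it bears the formal positive charge, while N7 bears the negative one. In the alkyne, C3 carries a methyl group. C4 is joined to a methylene, and that methylene is joined to the methyl ester group. Two bonds form, C5-C4 and N7-C3, and they close a five-membered ring. In the drawn product, C3 and C4 are joined by a double bond, and so are N1 and N7. C5 now holds four single bonds: to N1, to C4, to its methyl group and to the acetyl carbon.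

How would someone holding only these structures size up partner B? The forecaster reasoned that the methylene would insulate the ester group from the triple bond. The alkyne should offer neither a low-lying acceptor orbital nor much polarisation. The forecaster concluded that this pairing of a stabilised diazo compound with an unactivated alkyne would govern the height of the barrier. The forecaster assumed that bringing two molecules together would add an entropy penalty to the electronic cost.

And the geometry? The forecaster reasoned that C5 would be the more nucleophilic end of the diazo unit. The forecaster supposed that the arm bearing the ester would make C4 the slightly more electrophilic alkyne carbon, which is probably mistaken: that role more likely falls to the far carbon, C3. The forecaster expected C5-C4 to run ahead of N7-C3, with neither bond very advanced at the saddle point. The forecaster pictured the alkyne already bending there, and the forecaster judged the transition state central.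

Now open the calculation. What sort of path does it find? The path has a single stage. The saddle point on that path has a single imaginary frequency of 455i cm-1, and the reacting atoms form a ring of five atoms there. Which motions make up that mode? C5-C4 makes up 54% of the stretching of the two forming bonds in the imaginary mode, and N7-C3 makes up 46% of the stretching of the two forming bonds in the imaginary mode.

Put a ruler on the optimised structure and you get C5-C4 measuring 2.30 Å at the transition state. The forecast of 2.25 Å for C5-C4 proved 0.05 Å too short, which counts as a hit. Move over to the nitrogen end, and you find N7-C3 measuring 2.18 Å. The forecast of 2.55 Å for N7-C3 proved 0.37 Å too long. Where do these two bonds end up? The finished ring has C5-C4 measuring 1.51 Å at the product end of the path and N7-C3 measuring 1.43 Å.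

One definition for what comes next: by bond order is meant the Wiberg bond order in the IAO basis, by charge the IAO charge, at B3LYP-D3(BJ)/def2-SVP. How far have the bonds come? The bond order of C5-C4 at the transition state, 0.28, and that of N7-C3, 0.30, are about the same. C5-C4 has covered 29% of the way to its product bond order at the transition state, and N7-C3 has covered 28% of the way to its product bond order. The two forming bonds have made 28% of their change in bond order on average, and the step shows a synchronicity of 0.99 at the transition state. Among the bonds that the two molecules bring with them, you find a bond order of 1.23 for C5-N1 at the transition state, a bond order of 2.45 for C4-C3 and a bond order of 2.26 for N1-N7. What does the transition state look like, then? The blind forecast that the transition state would be central does not hold: the saddle point is early.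

Has any charge moved between the partners by this point? Partner A has given up 0.04 e of charge at the transition state, and partner B has taken up 0.04 e of charge at the transition state. Which pair of frontier orbitals is the closer one? The gap from the HOMO of partner A to the LUMO of partner B at B3LYP-D3(BJ)/def2-SVP, 6.7 eV, is larger than the gap from the HOMO of partner B to the LUMO of partner A at B3LYP-D3(BJ)/def2-SVP, 5.0 eV.

Energies come next. The convention comes with them: the setting, unless another is named: free energy (harmonic, 1 atm), ωB97M-V/def2-TZVP//B3LYP-D3(BJ)/def2-SVP, the gas phase, with a barrier measured from the separated molecules. How much does the whole step give back? The calculation arrives at a reaction energy that comes to -33.8 kcal/mol in free energy (harmonic, 1 atm) between the separate, relaxed molecules of the two sides at ωB97M-V/def2-TZVP//B3LYP-D3(BJ)/def2-SVP in the gas phase.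

What does reaching the saddle point cost each partner? The electronic distortion energy of partner B at B3LYP-D3(BJ)/def2-SVP in the gas phase, 13.9 kcal/mol, is smaller than that of partner A, 21.4 kcal/mol. Now bring in the attraction between the partners: the 21.4 kcal/mol of electronic energy to distort partner A, the 13.9 kcal/mol of electronic energy to distort partner B and the electronic interaction energy of -24.2 kcal/mol between them add up to the barrier of 11.1 kcal/mol in electronic energy above the separated molecules at B3LYP-D3(BJ)/def2-SVP in the gas phase.

That leaves the question you have been waiting for: how high is the climb in free energy? One set of structures, the saddle point and the minima on both sides as optimised at B3LYP-D3(BJ)/def2-SVP, gives a barrier in free energy (harmonic, 1 atm) above the separated molecules in the gas phase of 27.8 kcal/mol at B3LYP-D3(BJ)/def2-SVP, 38.6 kcal/mol at B3LYP/6-31G(d), 28.0 kcal/mol at PBE0-D3(BJ)/def2-SVP, 32.0 kcal/mol at PBE0-D3(BJ)/def2-TZVP and 32.3 kcal/mol at ωB97M-V/def2-TZVP. The blind forecast of 29.0 kcal/mol for the barrier in free energy (harmonic, 1 atm) above the separated molecules at ωB97M-V/def2-TZVP//B3LYP-D3(BJ)/def2-SVP in the gas phase proved 3.3 kcal/mol too low.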